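The bonds to account for in `C[C:2](=O)[O:9]/[CH:4]=[CH:3]\[CH:1]=[N:7]\c1cccc(C#N)c1>>C[C:2](=O)[N:7](c1cccc(C#N)c1)/[CH:1]=[CH:3]\[CH:4]=[O:9]` are N7-C2, which has to be made, and O9-C2, which has to be broken. As drawn, from left to right, this step is a 1,5-shift of an acyl group from oxygen to nitrogen.

What is the starting molecule? It is an enol ester with an imine at the other end of its chain. O9 carries the acetyl group through C2 and is joined to C4, C4 is double-bonded to C3, C3 is single-bonded to C1, and C1 is double-bonded to N7. As drawn, O9 and C1 stand cis across the C3-C4 double bond.

What sits at the reacting atoms? C2 is a carbonyl carbon that bears a methyl group and its own oxygen besides O9. N7 has no hydrogen and carries a phenyl ring with a cyano group meta to N7. C1 and C4 each bear one hydrogen.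

What is the product? It is an enamide with an aldehyde at the other end of the chain. N7 is bonded to three carbons, namely C2, C1 and the ring carbon, and O9 is the carbonyl oxygen of C4.

Which other bonds change in the drawing? N7-C1 drops to a single bond and C1-C3 rises to a double bond. C3-C4 drops to a single bond and C4-O9 rises to a double bond.

All barriers rest on electronic energies from B3LYP-D3(BJ)/def2-SVP; as its zero a barrier has the reactant at its lowest located minimum; no structure was relaxed in a solvent model: each such model acts on the gas-phase geometries as they are.

In the gas phase this step's barrier is 13.6 kcal/mol; in a conductor-like polarizable continuum model of toluene it is 13.4 kcal/mol: a change of -0.2 kcal/mol.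

Taking the 155 counted steps of the class together, the shift of the barrier has -0.9 kcal/mol as its median and -1.5 kcal/mol to -0.2 kcal/mol as the span of eight in ten; this step belongs to those counted and lies at the upper edge of that span.

Where a further step of this class comes in, the estimate of the barrier in the conductor-like model of toluene is the value in the gas phase less 0.9 kcal/mol, in most cases within 0.7 kcal/mol, the span's greatest distance from the median; the margin is on the shift alone, not on how true the continuum model is; the margin of this class is larger than half of its median shift (0.7 kcal/mol against 0.9 kcal/mol): in eight of ten counted steps the barrier shifts the same way, by -1.5 kcal/mol at one end and -0.2 kcal/mol at the other.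

This step's barrier by the rule is 13.6 kcal/mol less 0.9 kcal/mol, which is 12.7 kcal/mol; the calculation in the conductor-like model of toluene gives 13.4 kcal/mol, and that leaves 0.7 kcal/mol, inside the margin; with nothing taken off the gap would be 0.2 kcal/mol: on this step the rule does worse than leaving the barrier as it is.

How often such an estimate holds was counted on some computed cases of the class; for further cases it may hold less often.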